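Read the groups around the reacting atoms in this reaction: `CC(=O)[C@@]1(C)C[C@H:3]2[C:6](=O)[O:1][C@@H:5]1[CH:7]=[CH:2]2>>O=[C:6]=[O:1].CC(=O)[C@@]1(C)C[CH:3]=[CH:2][CH:7]=[CH:5]1`. As drawn, from left to right, this step is a retro-Diels-Alder loss of carbon dioxide from the bicyclic adduct of a 2-pyrone and an alkene. C3 and C5 are the two bridgehead carbons of the bicyclic reactant, and each carries one hydrogen. C3 is bonded to the carbonyl carbon C6 of the bridging ester group, to the alkene carbon C2 and to a ring methylene group. C5 is bonded to the ester oxygen O1, to the alkene carbon C7 and to the ring carbon that carries a methyl group and an acetyl group; that carbon has no hydrogen and is bonded to the methylene group. C2 and C7 are joined by the double bond of the alkene bridge. Two bonds break: C3-C6 and C5-O1. The ester bridge leaves as carbon dioxide, and O1-C6 rises to a double bond. The other product is a six-membered ring with two carbon-carbon double bonds. In that ring, C3-C2 rises to a double bond, C7-C5 rises to a double bond, and C2-C7 drops to a single bond. A solvent model enters by single points alone, on the geometries optimised in the gas phase; the barriers told here are electronic energies, all at B3LYP-D3(BJ)/def2-SVP; each barrier stands above the reactant at its lowest located minimum. This step has a barrier of 31.2 kcal/mol in the gas phase and one of 28.8 kcal/mol in a conductor-like polarizable continuum model of acetonitrile, and the shift is -2.4 kcal/mol. Looking at all 400 counted steps of this class, eight of ten shifts lie from -2.4 kcal/mol to -0.8 kcal/mol, around a median of -1.8 kcal/mol; this step belongs to those counted and lies at the lower edge of that span. With a further step of the class in view, take 1.8 kcal/mol off its barrier in the gas phase to estimate the one in the conductor-like model of acetonitrile; that estimate has a margin of 1.0 kcal/mol, the span's greatest distance from the median; the margin takes up the spread of the shift: how near a continuum model comes to a real solvent is another matter; more than half of the median shift is margin here (1.0 kcal/mol of 1.8 kcal/mol): the direction carries to a further step, the size much less so. This step's barrier by the rule is 31.2 kcal/mol less 1.8 kcal/mol, which is 29.4 kcal/mol; the barrier computed in the conductor-like model of acetonitrile is 28.8 kcal/mol; the two lie 0.6 kcal/mol apart, inside the margin; the barrier in the gas phase, left as it is, lies 2.4 kcal/mol from the value computed in the conductor-like model of acetonitrile. On the same geometries the more reliable ωB97M-V/def2-TZVP gives this step a gas-phase barrier of 38.4 kcal/mol.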